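Take `CC[C:7]([CH:3]=[CH2:9])=[CH2:5].C[C:4](C(=O)C(F)(F)F)=[CH2:1]>>CC[C:7]1=[CH:3][CH2:9][C@:4](C)(C(=O)C(F)(F)F)[CH2:1][CH2:5]1` and look at what sits on the reacting carbons. C7 carries an ethyl group and is joined to the methylene end C5. C3 carries one hydrogen and is joined to the other methylene end, C9. On the second molecule, C4 carries a methyl group and a trifluoroacetyl group, and C1 beside it is a bare methylene.

Reading across the arrow, C9-C4 and C5-C1 form, and a six-membered ring closes in the product. C3-C7 rises to a double bond, while C9-C3, C7-C5 and C4-C1 each drop to a single bond. The step drawn here, read from left to right, is a Diels-Alder reaction.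

The saddle point and the minima on both sides were optimised at B3LYP-D3(BJ)/def2-SVP in the gas phase. The saddle point is endo, with the trifluoroacetyl carbonyl group s-cis to the C4-C1 double bond and the reacting atoms in a ring of six atoms. Every other level here is a single point on those same structures.

How high is the barrier to this step? How far apart do the numbers stand from one level to another, and what does the dispersion term contribute? Unless something else is named, barriers are counted from the separated molecules and given in electronic energy, in the gas phase, at B3LYP-D3(BJ)/def2-SVP. The step costs a barrier of 5.7 kcal/mol at B3LYP-D3(BJ)/def2-SVP in the gas phase, in electronic energy, above the separated molecules. Three single points stand beside it. The first yields a barrier of 17.1 kcal/mol at B3LYP/def2-SVP//B3LYP-D3(BJ)/def2-SVP in the gas phase, in electronic energy, above the separated molecules. The second gives a barrier of 4.8 kcal/mol at PBE0-D3(BJ)/def2-SVP//B3LYP-D3(BJ)/def2-SVP in the gas phase, in electronic energy, above the separated molecules. The third arrives at a barrier of 12.4 kcal/mol at ωB97X-D/6-311+G(d,p)//B3LYP-D3(BJ)/def2-SVP in the gas phase, in electronic energy, above the separated molecules.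

Now the product side. The geometry's own level brings a -44.2 kcal/mol reaction energy at B3LYP-D3(BJ)/def2-SVP in the gas phase, in electronic energy, between the separate, relaxed molecules of the two sides. The first single point brings a -34.7 kcal/mol reaction energy at B3LYP/def2-SVP//B3LYP-D3(BJ)/def2-SVP in the gas phase, in electronic energy, between the separate, relaxed molecules of the two sides, then the second a -54.3 kcal/mol reaction energy at PBE0-D3(BJ)/def2-SVP//B3LYP-D3(BJ)/def2-SVP in the gas phase, in electronic energy, between the separate, relaxed molecules of the two sides. The third brings a -46.4 kcal/mol reaction energy at ωB97X-D/6-311+G(d,p)//B3LYP-D3(BJ)/def2-SVP in the gas phase, in electronic energy, between the separate, relaxed molecules of the two sides.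

How far does each barrier stand from the one at the geometry's own level? Dispersion comes up for the first single point: at B3LYP-D3(BJ)/def2-SVP, in electronic energy, the D3(BJ) dispersion term lowers the barrier, counted from the separated molecules, by 11.4 kcal/mol. For the second, going from B3LYP-D3(BJ)/def2-SVP to PBE0-D3(BJ)/def2-SVP//B3LYP-D3(BJ)/def2-SVP, in electronic energy in the gas phase, moves the barrier, counted from the separated molecules, by 0.9 kcal/mol: the two values count as about the same. For the third, going from B3LYP-D3(BJ)/def2-SVP to ωB97X-D/6-311+G(d,p)//B3LYP-D3(BJ)/def2-SVP, in electronic energy in the gas phase, raises the barrier, counted from the separated molecules, by 6.7 kcal/mol.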